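Two groups stand beside the reacting atoms in `N#CC[C:9](=[CH2:2])[N-:8][N+:5]#[C:6]c1ccccc1>>N#CC[C:9]1=[N:8][N:5]=[C:6](c2ccccc2)[CH2:2]1`: a phenyl ring on C6 and a cyanomethyl group on C9. As drawn, from left to right, this step is a 1,5-electrocyclisation of an N-vinyl nitrile imine. The reactant `[CH2:2]=[C:9](CC#N)[N-:8][N+:5]#[C:6]c1ccccc1` holds an open chain of five reacting atoms, running C2, C9, N8, N5, C6. At one end of the chain stands C2, a terminal methylene carbon with two hydrogens, double-bonded to C9. C9 carries no hydrogen: its three neighbours are C2, N8 and the methylene carbon of the cyanomethyl group. The cyano group stands one carbon away from C9 and has no bond among those that change. N8 bears the formal negative charge and is singly bonded to N5, which bears the formal positive charge. N5 is triply bonded to C6, the other end of the chain, and C6 has as its second neighbour a carbon of the phenyl ring. The two ends of the chain are the atoms that join: C6-C2 forms, and this is the one new bond between atoms that were unconnected. No bond breaks. C9-C2 drops to a single bond, and N8-C9 rises to a double bond. C6-N5, triple as drawn in the reactant, is double as drawn in the product. The product `N#CC[C:9]1=[N:8][N:5]=[C:6](c2ccccc2)[CH2:2]1` is neutral and contains a five-membered ring with two neighbouring nitrogen atoms. In that ring C2 remains a methylene carbon, now joined to both C6 and C9, while C6 bears the phenyl ring and C9 the cyanomethyl group. On geometries from B3LYP-D3(BJ)/def2-SVP throughout: electronic energies in the gas phase, with barriers from the reactant at its lowest located minimum. From B3LYP-D3(BJ)/def2-SVP to B3LYP-D3(BJ)/def2-TZVP this step's barrier goes from 18.2 kcal/mol to 17.1 kcal/mol: by -1.1 kcal/mol. Among the 100 steps of its class computed alike the median move is -1.2 kcal/mol; between -1.5 kcal/mol and -0.8 kcal/mol lie eight of ten: this step lies inside that span. For a next step of this class computed alike: add the class's median to the barrier at B3LYP-D3(BJ)/def2-SVP and allow for 0.4 kcal/mol: in eight of ten or more of these steps the sum lay that near the barrier at B3LYP-D3(BJ)/def2-TZVP. This step's own sum, 17.0 kcal/mol, misses its barrier at B3LYP-D3(BJ)/def2-TZVP by 0.1 kcal/mol: within the allowance; without the median added the miss is 1.1 kcal/mol; this step is itself among the 100 steps counted.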